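Student: When someone quotes "the barrier" of this step, which number is meant?

Tutor: Let us take the structures in hand before any number. Look at the step as drawn: `C1[C@]2(O[C@H]2C[C@H](C(=C)C)C1)/[CH:1]=[N:3]/c1ccc(cc1)F.C1COC[CH:8]=[C:9]1[N:2]1CCC[C@H]1[C:11]([OH:4])=O>>[NH:3](c1ccc(F)cc1)[C@H:1]([C@@]12CC[C@@H](C(C)=C)C[C@@H]1O2)[C@@H:8]1/[C:9](CCOC1)=[N+:2]1/CCC[C@H]1[C:11](=O)[O-:4]`. In the substrate, C1 bears one hydrogen, is doubly bonded to N3 and sits on a carbon of the epoxide ring, and that carbon also belongs to a six-membered carbocycle. N3 carries the fluorophenyl ring. In the pyranone proline enamine, C8 and C9 are joined by the ring double bond, C8 bears one hydrogen, and C9 bears N2, the nitrogen of the proline ring. H4 sits on O4 of the acid group, whose carbon C11 is attached to that ring.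

The change drawn is an addition of a proline enamine to an imine.

Comparing the two sides, C1-C8 is a new bond, the N3-H4 bond forms and the H4-O4 bond breaks. C1-N3 becomes single, C9-C8 becomes a single bond, and N2-C9 becomes double. The product carries a positive formal charge on N2 and a negative one on O4.

Three questions arise, all about one saddle point. How high is it? What happens to that height when the kind of energy changes? And what happens when the zero of the count changes?

Take the height. For this, the scale is gas-phase electronic energy, from the separate molecules, where nothing else is named. Behind both geometries and energies stands OrbMol v2, which is a neural network potential. The calculation finds for this step a barrier that comes to 4.9 kcal/mol above the isolated molecules, in electronic energy. The path was traced from a single starting conformer.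

Now the kind of energy. Beside the bare electronic energy, the calculation offers a free energy with low modes after Grimme. In that treatment the entropy of each vibration lies between that of a harmonic oscillator and that of a free rotor, closer to the rotor the softer the vibration, while zero-point energy and enthalpy stay harmonic. Free energy (298 K and 1 atm, Grimme's treatment of low modes) instead of electronic energy raises the barrier measured from the separated molecules by 15.2 kcal/mol. The step then carries a barrier that comes to 20.1 kcal/mol above the separated molecules, in free energy.

Now the zero. Two molecules give two candidates for it: the molecules apart, and the minimum that they form together. The electronic barrier is 15.0 kcal/mol higher from the complex of both partners than from the separated molecules. On this second count the calculation reports a barrier that comes to 19.9 kcal/mol above the partners' complex, in electronic energy. Beside it stands a barrier that comes to 19.5 kcal/mol above the two partners' complex, in free energy.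

Where does the step lead? The step has a -0.8 kcal/mol reaction energy between the minima at either end (a count that starts at the reactant complex), in electronic energy. The potential was trained to match ωB97M-V with def2-TZVPD. To match DFT on steps of this kind, the energy of the saddle point was lowered by three tenths of a kcal/mol.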